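`C[C@@:3]1(C2OCCO2)[CH2:7][CH:8]=[N:5]1>>C/[C:3](C1OCCO1)=[N:5]\[CH:8]=[CH2:7]`

`CC(=O)O[C@:3]1(C)[CH2:7][CH:8]=[N:5]1>>CC(=O)O/[C:3](C)=[N:5]/[CH:8]=[CH2:7]`

Read from left to right, both reactions drawn here are of one class: each is a four-electron ring opening of a 1-azetine.

The single change between the two structures is the group on C3. In the 1,3-dioxolan-2-yl member that group is a five-membered ring with two oxygens, attached through the carbon that stands between those oxygens. In the acetoxy member it is an acetyl unit on oxygen, attached to C3 through that single-bonded oxygen. Each starting material is a four-membered ring of three carbons and one nitrogen. Walking round the ring: C3 carries a methyl and the changed group, C7 is a ring methylene, C8 carries one hydrogen and is double-bonded to N5, and N5 closes back to C3 by a single bond. On the drawing, both members do the same thing. C7-C3 breaks, and no new bond forms between separate atoms. C8-N5 drops to a single bond, C7-C8 rises to a double bond, and N5-C3 rises to a double bond. The changed group sits directly on C3, one end of the breaking bond. Each product is an open chain: C8 and C7 make a vinyl group on N5, and N5 is double-bonded to C3, which still holds its methyl and the changed group.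

Both members' barriers are counted from the reactant at its lowest located minimum; a gap is called only where it is larger than 1.0 kcal/mol; electronic energy and the level B3LYP-D3(BJ)/def2-SVP apply to every barrier here; both media use one set of geometries, optimised in the gas phase.

In the gas phase the barrier is 37.4 kcal/mol for the 1,3-dioxolan-2-yl member and 28.8 kcal/mol for the acetoxy member: the acetoxy member has the lower barrier, by 8.6 kcal/mol.

The 1,3-dioxolan-2-yl member comes to a barrier of 37.7 kcal/mol in a conductor-like polarizable continuum model of toluene, the acetoxy member to one of 29.5 kcal/mol; between the two lies a gap of 8.2 kcal/mol, the acetoxy member being the lower.

From the gas phase to the conductor-like model of toluene the 1,3-dioxolan-2-yl member's barrier moves by +0.3 kcal/mol and the acetoxy member's by +0.7 kcal/mol; with its sign, as the acetoxy member's barrier less the 1,3-dioxolan-2-yl member's, the gap reads -8.6 kcal/mol and then -8.2 kcal/mol: a move of 0.4 kcal/mol.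

Taking the counted pairs of the class together, 399 pairs of 336 reactions, the median size of a barrier's move is 0.2 kcal/mol, that of a gap's move 0.2 kcal/mol; 0.5 kcal/mol or less is the move of eight gaps in ten; where the gap is called in the gas phase, in 266 pairs, the order holds in the conductor-like model of toluene in 256, turns in none and is too close to call in 10; the count takes in this pair too.

Where a further pair of the class comes in, the gap in the conductor-like model of toluene is usually found within 0.5 kcal/mol of the gap in the gas phase; the barriers themselves move no further in this class: 0.2 kcal/mol in the median against 0.2 kcal/mol; these numbers are on the change of medium alone, not on how true the continuum model is.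

For this pair the gap's move is 0.4 kcal/mol: within the 0.5 kcal/mol that covers eight cases of ten; the order of the two holds, with the acetoxy member the lower in the gas phase as in the conductor-like model of toluene.

How often such an estimate holds was counted on some computed cases of the class; for further cases it may hold less often.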